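How high is the barrier to turning about a single amide bond in a molecule of this size? The case is this one: `c1nc(c2c([CH2:1][N:3]([CH2:6]2)[C:5](=[O:4])[CH2:2]N2CCN(CC2)C)n1)Oc1ccc(cc1F)NC(=O)c1c(n(c(=O)n(C(C)C)c1)-c1ccc(F)cc1)=O`. The moving part is C5-N3, the bond joining the carbonyl carbon to the ring nitrogen. No bond forms or breaks: this is a turn around the carbon-nitrogen bond in a tertiary amide. N3 sits in a five-membered ring fused to a pyrimidine, and its other neighbours, C1 and C6, are both ring methylene groups. C5 carries O4 and C2, and C2 bears a piperazine through one of its nitrogens. The pyrimidine carbon bonded to the fusion carbon that holds C6 bears an aryloxy group, while the fusion carbon that holds C1 is bonded to a pyrimidine nitrogen. The neural network potential OrbMol v2 gave both geometries and energies.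

The forecaster read C1 and C6 as ring methylenes tied back by the small ring, judged that the flat amide carried little strain, and expected the two rotamers to come out almost equal in energy. The forecaster took the barrier to be chiefly the price of losing donation from the nitrogen lone pair into the carbonyl, and recalled that pyrrolidine-like amides tend to hold that donation firmly, which argued for a higher barrier. Against this, the forecaster reasoned that the electron-poor pyrimidine pulled on both methylenes and left N3 a slightly poorer donor. The amino group on C2 was thought to make the carbonyl a little more demanding, while perhaps offering a stabilising contact in the twisted form. With no surroundings to reward the polar ground form, the forecaster settled on a moderate barrier, through the saddle with the nitrogen lone pair pointing away from the side of the carbonyl oxygen. At that saddle N3 was expected to pyramidalise, and C5-N3 was expected to give up its partial double bond and stretch to the length of an ordinary single bond between a carbonyl carbon and an amine nitrogen.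

Values are gas-phase electronic energy, counted from the starting minimum. The search for the crossing ended at a saddle point 19.2 kcal/mol above the start. The barrier belongs to a single starting conformer. The guess of 16.0 kcal/mol for the barrier proved 3.2 kcal/mol too low. The potential imitates ωB97M-V in def2-TZVPD. End minus start is 0.0 kcal/mol, too little to call one the lower. The side of O4 is held by C1 in the form it leaves and by C6 in the form it reaches.

The torsion angles trace the path of the turn. The torsion angle O4-C5-N3-C6 goes from about 180° through 68° in the transition structure to about 0°. The torsion angle O4-C5-N3-C1 moves from about -5° in the form it leaves to -56° at the saddle point and to about 175° in the form it reaches. At the saddle point both groups on N3 lean toward O4, one on each face of the carbonyl plane. The angle sum at N3 goes from 360° in the form it leaves to about 335° in the transition structure and to 360° in the form it reaches. Away from the ring, the carbonyl group and its neighbour complete the account. C5-O4 is 1.22 Å in the form it leaves, 1.20 Å in the transition state and 1.22 Å in the form it reaches. C5-C2 runs from 1.52 Å in the form it leaves to 1.51 Å in the transition state and to 1.52 Å in the form it reaches. The axis itself comes last. C5-N3 is 1.35 Å in the form it leaves, 1.44 Å in the transition state and 1.35 Å in the form it reaches. For the axis at the saddle point the guess, 1.44 Å, equals what was computed. Only one of the two ways over the top was followed.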